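The ring of reacting atoms at the saddle point has five members, and they come from the two molecules of this reaction: `CC[N+:3](=[CH2:2])[O-:7].C/[CH:6]=[N:5]/C>>CC[N:3]1[CH2:2][N:5](C)[C@@H:6](C)[O:7]1`. The step drawn here, read from left to right, is a 1,3-dipolar cycloaddition of a nitrone to an imine. The nitrone supplies C2, N3 and O7: C2 is a methylene end doubly bonded to N3, N3 carries an ethyl group and a formal positive charge, and O7 carries a formal negative charge. The imine supplies N5 and C6, joined by a double bond: N5 bears a methyl group, and C6 bears a methyl group and one hydrogen. The bond C2-N5 forms and the bond O7-C6 forms; C2-N3 drops to a single bond, and N5-C6 drops to a single bond. The arrangement at the saddle point is endo. The product has a five-membered ring with no formal charge left in it, and C6 is now a stereocentre bearing O7 and N5 beside its methyl group and hydrogen. In this class two molecules meet at the saddle point; level, geometries and harmonic frequencies: B3LYP-D3(BJ)/def2-SVP; ideal gases, 298.15 K, 1 atm each; barriers count from the separated molecules. Three terms lead from the electronic barrier to the free energy of activation: zero-point energy, thermal enthalpy, and minus the temperature times the entropy, each as a change. In free energy the barrier of this step reads 27.6 kcal/mol, in electronic energy 13.2 kcal/mol: they differ by the correction, +14.4 kcal/mol. +13.4 kcal/mol is the entropy term by itself: where two molecules moved and turned freely, one unit does so at the saddle point, and the rest has become vibration. The class is counted over 64 steps: their median correction is +15.0 kcal/mol, and four in five of them fall between +14.4 kcal/mol and +15.8 kcal/mol; the step told here lies at the lower end of that range. On a further step of the class add 15.0 kcal/mol to the electronic barrier and keep a margin of 0.8 kcal/mol: that held in at least four of five counted steps. This step's own sum, 28.2 kcal/mol, misses the computed 27.6 kcal/mol by 0.6 kcal/mol: inside the margin.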